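Start at the reactant end of the path, take nothing on trust, and read the drawing itself: `c1ccc([N-:6][N+:7]#[CH:5])cc1.C[C:8]#[C:1]Br>>C[c:8]1[n:6](-c2ccccc2)[n:7][cH:5][c:1]1Br`. The step drawn here, read from left to right, is a 1,3-dipolar cycloaddition of a nitrile imine to an alkyne.

Read the left side atom by atom. In `[CH:5]#[N+:7][N-:6]c1ccccc1` a phenyl ring carries N6, which has a formal negative charge. N6 is bonded to N7, which has a formal positive charge, and N7 is triply bonded to C5, a carbon with one hydrogen. In `C[C:8]#[C:1]Br` a methyl group stands on C8, C8 is triply bonded to C1, and C1 carries the bromine. On the right side, `C[c:8]1[c:1](Br)[cH:5][n:7][n:6]1-c1ccccc1` holds a ring of five atoms, running N6, N7, C5, C1, C8 and back to N6. Each group stays where it was: the phenyl ring on N6, the methyl group on C8, the bromine on C1, the hydrogen on C5. Two bonds must form, C5-C1 and N6-C8, and with them the ring closes. The drawing alone says nothing on where the transition state lies or on how the two bonds share the path.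

Numbers are needed, and their terms have to be fixed first. Unless the sentence names something else, read every energy as electronic energy at B3LYP-D3(BJ)/def2-SVP in the gas phase and every barrier as measured from the complex of the two partners. Charges are IAO charges and bond orders are Wiberg bond orders in the IAO basis.

Where does the transition state lie? The transition state lies at 14% of the stretch of the path in which the bonds change. Now check the atoms: C5 and C1, then N6 and C8. Once 14% of the stretch of the path in which the bonds change lies behind, the electronic energy at B3LYP-D3(BJ)/def2-SVP in the gas phase has come to 11.7 kcal/mol above the complex of the two partners; C5-C1 measures 2.28 Å (bond order 0.23), N6-C8 measures 2.65 Å (0.13). What share of the bond change has the transition state made? The two forming bonds have made 14% of their change in bond order at the transition state, on average: by that measure (under 40% early, over 60% late) it is early; where it lies on the way, in per cent of the stretch, is another measure. How high is the climb? The calculation gives an 11.7 kcal/mol barrier above the complex of the two partners, in electronic energy at B3LYP-D3(BJ)/def2-SVP in the gas phase, beside a 13.9 kcal/mol barrier above the complex of the two partners, in electronic energy at ωB97M-V/def2-TZVP//B3LYP-D3(BJ)/def2-SVP in the gas phase.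

The path has a single stage. Do the two new bonds change together or one after the other? Along the path N6-C8 lags behind C5-C1. Can that claim be pinned to places on the path? C5-C1 is half changed at 34% of the stretch of the path in which the bonds change, and N6-C8 is half changed at 64% of that stretch.

And how do C5-C1 and N6-C8 stand further along the stretch? Once 97% of the stretch of the path in which the bonds change lies behind, the electronic energy at B3LYP-D3(BJ)/def2-SVP in the gas phase has come to 75.6 kcal/mol below the complex of the two partners; C5-C1 measures 1.43 Å (bond order 1.25), N6-C8 measures 1.50 Å (1.11). At 97% of that stretch the path is not yet at its end: the energy there lies 28.0 kcal/mol above the minimum at the product end of the path. The calculation finds a reaction energy of -103.6 kcal/mol between the minima at the two ends of the path, in electronic energy at B3LYP-D3(BJ)/def2-SVP in the gas phase.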